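In the reactant `C[C:1](C)=[CH:2][C-:3]=[NH2+:6]`, C1 carries two methyl groups and is drawn with a double bond to C2. C2 bears one hydrogen, H2, and is joined by a single bond to C3. C3 is drawn with a negative formal charge and a double bond to N6, which holds two hydrogens and a positive formal charge. The chain from C1 to N6 is thus unbranched except for the two methyl groups at its carbon end.

The product `C[CH:1](C)[C:2]#[C:3][NH2:6]` has the same skeleton with H2 in a new place. The atom now sits on C1, which has become a carbon with four single bonds. C2 and C3 are drawn with a triple bond, and N6 is a neutral amino group on C3. The formal charges of the reactant are gone.

Which bonds does this ask for? C1-H2 forms and C2-H2 breaks. C1-C2 drops to a single bond as drawn, and so does the bond from C3 to N6, while the link of C2 to C3 goes from single to triple. The hydrogen moves between two neighbouring carbons, so C1, C2 and H2 make up a ring of three atoms at the transition state, and the change at N6 lies outside that ring.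

Three things are open. How is H2 placed between its two carbons as the path is walked? Where on the path does the top lie? How high is it?

Two conventions come in here. On the energies, barriers are counted from the minimum at the reactant end of the path; unless something else is named they are given in electronic energy, in the gas phase, at B3LYP-D3(BJ)/def2-SVP. On the bonding, the charges are IAO charges and the bond orders are of Wiberg's kind, in the IAO basis.

The place to look on the way up is the hydrogen and its two distances, one to the carbon it leaves and one to the carbon it goes to. In the calculation, 28% into the stretch of the path in which the bonds change, the electronic energy at B3LYP-D3(BJ)/def2-SVP in the gas phase stands at 48.2 kcal/mol above the minimum at the reactant end of the path; C1-H2 is 1.64 Å long (bond order 0.18), C2-H2 is 1.17 Å long (0.72).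

Where does the top of the path lie? According to the computed path, the transition state comes at 46% of the stretch of the path in which the bonds change. As for its character, judged by how far the bond changes have come, the transition state is central.

What of the two bonds to H2 at that place? There, C2-H2 and C1-H2 are about equally far along at the transition state. On the course as a whole, along the path the bonds change in one stage.

Beyond the top, the same two distances are again the thing to watch, now with H2 on the side of the carbon that bears the methyl groups. On this side, 74% into the stretch of the path in which the bonds change, the electronic energy at B3LYP-D3(BJ)/def2-SVP in the gas phase stands at 38.8 kcal/mol above the minimum at the reactant end of the path; C1-H2 is 1.21 Å long (bond order 0.73), C2-H2 is 1.48 Å long (0.15).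

That leaves the height. The hydrogen shift has a barrier in electronic energy above the minimum at the reactant end of the path at B3LYP-D3(BJ)/def2-SVP in the gas phase that comes to 53.6 kcal/mol. A single-point energy on the same geometries yields a barrier in electronic energy above the minimum at the reactant end of the path at ωB97M-V/def2-TZVP//B3LYP-D3(BJ)/def2-SVP in the gas phase that comes to 56.4 kcal/mol.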